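Read the groups off the drawing: in `[N-:9]=[N+:8]=[O:3].CC(=O)OC[C:6]1=[CH:1]CCC1>>CC(=O)OC[C@:6]12CCC[C@H:1]1[O:3][N:8]=[N:9]2`, C6 of the alkene carries an acetoxymethyl group, C1 carries one hydrogen, and both atoms belong to a cyclopentene ring.

The step drawn here, read from left to right, is a 1,3-dipolar cycloaddition of nitrous oxide to an alkene.

What is the partner? Nitrous oxide is a chain of three atoms, N9, N8 and O3, drawn with a positive charge on the central N8 and a negative charge on the end atom N9. And what stands on the product side? You find one molecule, a fused bicycle with no formal charges. Which bonds are new? Two of them: O3-C1 forms at the ring carbon that bears the hydrogen, and N9-C6 forms at the ring carbon that bears the acetoxymethyl group. Which bonds lose their double character as drawn? The C1-C6 double bond drops to a single bond, and O3-N8 drops to a single bond. C1, C6, N9, N8 and O3 make up a new five-membered ring, which shares C1-C6 with the carbocycle. C6 is now bonded to the acetoxymethyl carbon, a ring methylene, C1 and N9. Both C1 and C6 are drawn as stereocentres in the product.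

All energies are electronic energies in the gas phase; a reaction energy is the difference between the separate, relaxed molecules of the two sides; both levels are run on one set of geometries, from B3LYP-D3(BJ)/def2-SVP.

The reaction energy of this step is -12.6 kcal/mol at B3LYP-D3(BJ)/def2-SVP, -16.5 kcal/mol at ωB97M-V/def2-TZVP, a shift of -3.9 kcal/mol.

For this class (152 counted steps), the same change of level shifts the reaction energy by -5.0 kcal/mol in the median, by -6.2 kcal/mol to -3.9 kcal/mol in eight of ten; this step, one of those counted, lies at the upper end of that span.

For a further step of this class, the reaction energy at ωB97M-V/def2-TZVP is estimated as the one at B3LYP-D3(BJ)/def2-SVP less 5.0 kcal/mol, usually to within 1.2 kcal/mol, that span's farthest reach from its median; it is the shift's spread that the margin measures: how near either level comes to the true value is another matter.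

This step by the rule: -12.6 kcal/mol less 5.0 kcal/mol comes to -17.6 kcal/mol; the value computed at ωB97M-V/def2-TZVP is -16.5 kcal/mol, 1.1 kcal/mol away, inside the margin.

How often such an estimate holds was counted on some computed cases of the class; for further cases it may hold less often.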